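On seeing the structures, the forecaster thought of the small ring before anything else. The alkene's double bond lies inside a three-membered ring, and the forecaster reasoned that turning its two trigonal carbons into tetrahedral ones would release energy already during the approach. Such an eager alkene should give a reaction that sets free a great deal of energy. From that the forecaster inferred that the transition state would come before the midpoint, with both new bonds still long, and that the barrier should be low for a cycloaddition of this kind.

What did the forecaster make of the methyl group? The forecaster reasoned that the carbon end of the dipole would go to the unsubstituted ring carbon and that the oxygen would go to the methyl-bearing one. The carbon-carbon contact was expected to be the tighter of the two at the transition state. The methyl group was thought to push the carbon-oxygen contact further out.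

Who are the two molecules? In the naming used from here on, partner A is `CC[C:4]#[N+:1][O-:2]`, which bears N1, O2 and C4, and partner B is `C[C:5]1=[CH:8]C1`, which bears C5 and C8. Written out with its labels, the reaction is `CC[C:4]#[N+:1][O-:2].C[C:5]1=[CH:8]C1>>CC[C:4]1=[N:1][O:2][C@@:5]2(C)C[C@@H:8]12`. As drawn, C4-C8 forms and O2-C5 forms, and no bond breaks. The product `CC[C:4]1=[N:1][O:2][C@@:5]2(C)C[C@@H:8]12` has a new five-membered ring fused to the three-membered one, and C5 still carries its methyl group.

How does the path run? In the calculation the path has a single stage, and the saddle point on it has a single imaginary frequency of 436i cm-1. The reacting atoms stand there in a ring of five.

How long is the carbon-carbon contact at that point? The optimised structure has C4-C8 measuring 2.27 Å at the transition state, against C4-C8 measuring 1.48 Å at the product end of the path. On this distance, the blind forecast of 2.25 Å for C4-C8 at the transition state came out 0.02 Å too short, which counts as a hit.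

And the contact from oxygen to the methyl-bearing carbon? The same structure shows O2-C5 measuring 2.45 Å, and the finished bond appears as O2-C5 measuring 1.42 Å at the product end of the path. The blind forecast of 2.40 Å for O2-C5 at the transition state came out 0.05 Å too short, which counts as a hit.

How far have the bonds changed by then? A convention is needed for that question: by bond order is meant the Wiberg bond order in the IAO basis, by charge the IAO charge, at B3LYP-D3(BJ)/def2-SVP. With it, C4-C8 has made 23% of its change in bond order at the transition state, and O2-C5 has made 17% of its change in bond order. Beside them the analysis has a C4-N1 bond order of 2.16 and a C8-C5 bond order of 1.65. For the pair of new bonds, on average the two forming bonds stand at 20% of their change in bond order. As to where the saddle point lies along the path, the blind forecast that the transition state would be early holds: the transition state is early.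

What does it cost to bring each molecule into shape? A word on the energies comes before any of them: unless something else is named, an energy here is an electronic energy at ωB97M-V/def2-TZVP on geometries from B3LYP-D3(BJ)/def2-SVP in the gas phase, and a barrier is counted from the complex of the two partners. Bending the dipole takes 13.5 kcal/mol of electronic energy to distort partner A into its transition-state shape at B3LYP-D3(BJ)/def2-SVP in the gas phase. The ring alkene needs 4.6 kcal/mol of electronic energy to distort partner B into its transition-state shape at B3LYP-D3(BJ)/def2-SVP in the gas phase. Set against both costs is an electronic interaction energy of -12.0 kcal/mol between the two distorted partners at the transition state at B3LYP-D3(BJ)/def2-SVP in the gas phase.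

What lies at the far end of the path? The calculation finds a reaction energy in electronic energy between the minima at the two ends of the path at ωB97M-V/def2-TZVP//B3LYP-D3(BJ)/def2-SVP in the gas phase that comes to -69.5 kcal/mol.

How high, finally, is the climb from the complex to the saddle point? It comes out as a 14.6 kcal/mol barrier in electronic energy above the complex of the two partners at ωB97M-V/def2-TZVP//B3LYP-D3(BJ)/def2-SVP in the gas phase. For that height, the blind forecast of 9.0 kcal/mol for the barrier in electronic energy above the complex of the two partners at ωB97M-V/def2-TZVP//B3LYP-D3(BJ)/def2-SVP in the gas phase came out 5.6 kcal/mol too low.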